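What has to change in `N[CH2:8][CH:9](O)[OH:4].[H]/[N:6]=[CH:3]\C>>O[CH:9]=[O:4].C[CH:3]([NH2:6])[CH2:8]N`, and how high is the barrier of this step?

Two bonds have to be made, C8-C3 and N6-H4, and two have to be broken, C9-C8 and O4-H4. What is called its class here: steps of two public data sets, computed anew, whose bonds form, break and change in order between the same elements and in the same pattern as this one's.

Take the molecules one at a time. `N[CH2:8][CH:9](O)[OH:4]` is a chain of two carbons. C9 carries two hydroxyl groups and one hydrogen. One of those hydroxyl groups is the O4-H4 unit, and the other stays on C9 unchanged through the step. C8 is a methylene carbon carrying an amino group, which also stays as it is. Its partner, `[H]/[N:6]=[CH:3]\C`, is an imine. C3 is double-bonded to N6 and carries one hydrogen and a methyl group, while N6 carries one hydrogen.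

Now the changes. C9-C8 breaks, and C8, with its amino group, becomes attached to C3 as C8-C3 forms. O4-H4 breaks, and H4 becomes attached to nitrogen as N6-H4 forms. In the same step, C9-O4 rises to a double bond and C3-N6 drops to a single bond. At the saddle point the reacting atoms form a ring of six atoms: C8, C3, N6, H4, O4 and C9.

Two molecules come out of the step. One is formic acid, `[O:4]=[CH:9]O`, in which C9 now bears a double-bonded O4, the hydroxyl group it kept, and its hydrogen. The other is `C[CH:3]([NH2:6])[CH2:8]N`, a chain of three carbons with two amino groups. Its new C8-C3 bond joins the methylene carbon to C3, which now bears the methyl group, a hydrogen and an amino group whose nitrogen, N6, holds two hydrogens.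

Geometries from B3LYP-D3(BJ)/def2-SVP; on them electronic energies in the gas phase, barriers from the separated molecules. This step's barrier reads 62.1 kcal/mol at M06-2X/def2-TZVP and 62.7 kcal/mol at ωB97M-V/def2-TZVP, a move by +0.6 kcal/mol. Over 130 steps of the class, computed alike, that change has a median of +0.6 kcal/mol; its middle eight tenths run from -0.6 kcal/mol to +1.4 kcal/mol: this step lies inside that span. In eight of ten or more of these steps the class's median, added to the barrier at M06-2X/def2-TZVP, gave the barrier at ωB97M-V/def2-TZVP to within 1.2 kcal/mol: on a next step of the class computed alike allow for that much. For this step the sum is 62.7 kcal/mol and the barrier at ωB97M-V/def2-TZVP 62.7 kcal/mol: 0.0 kcal/mol apart, within the allowance; with nothing added the two barriers lie 0.6 kcal/mol apart; this step is one of the 130 steps counted.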